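Bonds to track in `C[C:1]#[N+:5][CH-:3]/[C:4](C)=[C:6](/c1ccc(Cl)cc1)[CH3:10]>>C/[CH:1]=[N:5]/[CH:3]=[C:4](/C)[C:6](c1ccc(Cl)cc1)=[CH2:10]`: H10-C1 forms and H10-C10 breaks. The step drawn here, read from left to right, is a [1,6] shift of hydrogen from a methyl group, cis to the dipole on the far carbon of the vinyl group, to the nitrile carbon of a C-vinyl nitrile ylide, giving a 2-azatriene.

Reading the drawing: H10 starts on C10, the methyl carbon attached to C6, and it ends on C1, the nitrile carbon, which also carries a methyl group. Between those two carbons lie C6, C4, C3 and N5. C6 also bears the chlorophenyl ring, and C4 bears a methyl group. In the product C10 is a methylene end. C10-C6 rises to a double bond, C6-C4 drops to a single bond, C4-C3 rises to a double bond and C1-N5 drops from a triple to a double bond.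

Two things stay open for me. How high is the barrier to moving H10? And how far does that number differ from one level to the next? The saddle point and the minima on both sides were optimised at B3LYP-D3(BJ)/def2-SVP, the geometry's own level, and every other level in these notes is a single point on those structures. Plan: each barrier is noted beside its shift against the geometry's own level.

Convention for these notes: energies are given in electronic energy at B3LYP-D3(BJ)/def2-SVP in the gas phase and a barrier is counted from the reactant at its lowest located minimum, unless something else is named.

Start with the geometry's own level, where the calculation finds an 11.3 kcal/mol barrier in electronic energy above the reactant at its lowest located minimum at B3LYP-D3(BJ)/def2-SVP in the gas phase. The two minima give a reaction energy of -21.5 kcal/mol in electronic energy between the reactant and the product, each at its lowest located minimum at B3LYP-D3(BJ)/def2-SVP in the gas phase.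

Next on my list is M06-2X/def2-TZVP, which has a 15.0 kcal/mol barrier in electronic energy above the reactant at its lowest located minimum at M06-2X/def2-TZVP//B3LYP-D3(BJ)/def2-SVP in the gas phase. The single points on the two minima give a reaction energy of -24.1 kcal/mol in electronic energy between the reactant and the product, each at its lowest located minimum at M06-2X/def2-TZVP//B3LYP-D3(BJ)/def2-SVP in the gas phase. In electronic energy in the gas phase, the change from B3LYP-D3(BJ)/def2-SVP to M06-2X/def2-TZVP//B3LYP-D3(BJ)/def2-SVP raises the barrier, counted from the reactant at its lowest located minimum, by 3.7 kcal/mol.

The third level is ωB97M-V/def2-TZVP, which has a 13.7 kcal/mol barrier in electronic energy above the reactant at its lowest located minimum at ωB97M-V/def2-TZVP//B3LYP-D3(BJ)/def2-SVP in the gas phase. Its single points on the two minima give a reaction energy of -26.9 kcal/mol in electronic energy between the reactant and the product, each at its lowest located minimum at ωB97M-V/def2-TZVP//B3LYP-D3(BJ)/def2-SVP in the gas phase. In electronic energy in the gas phase, the change from B3LYP-D3(BJ)/def2-SVP to ωB97M-V/def2-TZVP//B3LYP-D3(BJ)/def2-SVP raises the barrier, counted from the reactant at its lowest located minimum, by 2.4 kcal/mol.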